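The bonds to be made and broken stand in the labelled reaction `C[C:3](=O)[C@:9]1(C)[CH:8]=[CH:1][C:2](C)=[CH:6]1>>C[C:3](=O)[C@@H:6]1[C:9](C)=[CH:8][CH:1]=[C:2]1C`: C3-C6 has to form and C3-C9 has to break. As drawn, from left to right, this step is a [1,5]-sigmatropic shift of an acyl group around a cyclopentadiene ring. The reactant is built on a five-membered carbon ring of C9, C8, C1, C2 and C6. C9 is the one saturated atom of that ring, and it is quaternary: besides its ring neighbours C8 and C6 it bears a methyl group and the acetyl group, whose carbonyl carbon is C3. The configuration at C9 is drawn as defined. The two double bonds of the ring are C1-C8 and C6-C2. C2 carries a second methyl group, and C1, C6 and C8 carry one hydrogen each. The new bond joins C3 to C6, a direct ring neighbour of C9, and C3 keeps its methyl group and its carbonyl oxygen. Four ring bonds change their drawn order in the same step. C6-C2 drops to a single bond, and so does C1-C8. C9-C8 rises to a double bond, and so does C2-C1. The product is again a cyclopentadiene, with the same five ring atoms. Its saturated ring atom is now C6, which bears the acetyl group and its hydrogen, is not a stereocentre (its stereo mark comes only from the labels), and stands between C9 and C2. C9 now bears its methyl group as a doubly bonded ring carbon, and the new diene runs over C9, C8, C1 and C2.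

Electronic energies in the gas phase, barriers from the reactant at its lowest located minimum; both levels on geometries from B3LYP-D3(BJ)/def2-SVP. From B3LYP-D3(BJ)/def2-SVP to ωB97M-V/def2-TZVP this step's barrier goes from 26.7 kcal/mol to 30.0 kcal/mol: by +3.3 kcal/mol. The class's own record, 60 steps computed alike: a median move of +2.2 kcal/mol, eight of ten from 0.0 kcal/mol to +3.2 kcal/mol: this step lies over the upper end of that span. In eight of ten or more of these steps the class's median, added to the barrier at B3LYP-D3(BJ)/def2-SVP, gave the barrier at ωB97M-V/def2-TZVP to within 2.2 kcal/mol: on a next step of the class computed alike allow for that much. This step's own sum, 28.9 kcal/mol, misses its barrier at ωB97M-V/def2-TZVP by 1.1 kcal/mol: within the allowance.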